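We begin with the groups on the reacting atoms in `CC[C:8]1=[CH:9][CH:1]=[CH:5]C1.CC(=O)OC[CH:6]=[O:7]>>CC[C@:8]12C[C@H:5]([CH:1]=[CH:9]1)[C@@H:6](COC(C)=O)[O:7]2`. C8 carries the ethyl group and C5 a hydrogen, and a ring methylene links these two carbons. C9 and C1 complete the ring, each with a hydrogen. In the second molecule, C6 carries the acetoxymethyl group and a hydrogen, and O7 is the carbonyl oxygen on C6.

Reading across to the product, C5-C6 forms and C8-O7 forms, and these two new bonds tie the two molecules into one. C1-C9 rises to a double bond. C5-C1 drops to a single bond, and C9-C8 drops to a single bond. C6-O7 drops to a single bond too.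

As drawn, from left to right, this step is a hetero-Diels-Alder reaction of a diene with a heterodienophile.

The saddle point on our board is exo, with the reacting atoms in a ring of six atoms. That saddle point and the minima on both sides were optimised at B3LYP-D3(BJ)/def2-SVP. Every other level here is a single point on those geometries.

We have three things to ask of this one step. How high is the barrier at each level? What reaction energy goes with each level? And what shift does each single point carry against the level of the geometry?

We fix our terms on the board: the setting, unless another is named: electronic energy, B3LYP-D3(BJ)/def2-SVP, the gas phase, with a barrier measured from the separated molecules.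

The calculation gives a 12.9 kcal/mol barrier in electronic energy above the separated molecules at B3LYP-D3(BJ)/def2-SVP in the gas phase to begin with. A single point then brings an 11.3 kcal/mol barrier in electronic energy above the separated molecules at B3LYP-D3(BJ)/6-31G(d)//B3LYP-D3(BJ)/def2-SVP in the gas phase. The next single point yields a 13.0 kcal/mol barrier in electronic energy above the separated molecules at PBE0-D3(BJ)/def2-TZVP//B3LYP-D3(BJ)/def2-SVP in the gas phase. After that we have a 16.7 kcal/mol barrier in electronic energy above the separated molecules at ωB97M-V/def2-TZVP//B3LYP-D3(BJ)/def2-SVP in the gas phase. We then write down a 15.6 kcal/mol barrier in electronic energy above the separated molecules at ωB97X-D/def2-SVP//B3LYP-D3(BJ)/def2-SVP in the gas phase. The last entry in this column is an 18.5 kcal/mol barrier in electronic energy above the separated molecules at ωB97X-D/def2-TZVP//B3LYP-D3(BJ)/def2-SVP in the gas phase.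

Now the reaction energies, level by level, in the same sequence. We start this column with a -13.9 kcal/mol reaction energy in electronic energy between the separate, relaxed molecules of the two sides at B3LYP-D3(BJ)/def2-SVP in the gas phase. Beneath it goes a -14.5 kcal/mol reaction energy in electronic energy between the separate, relaxed molecules of the two sides at B3LYP-D3(BJ)/6-31G(d)//B3LYP-D3(BJ)/def2-SVP in the gas phase. Then comes a -16.3 kcal/mol reaction energy in electronic energy between the separate, relaxed molecules of the two sides at PBE0-D3(BJ)/def2-TZVP//B3LYP-D3(BJ)/def2-SVP in the gas phase. The following entry is a -15.7 kcal/mol reaction energy in electronic energy between the separate, relaxed molecules of the two sides at ωB97M-V/def2-TZVP//B3LYP-D3(BJ)/def2-SVP in the gas phase. We then add a -18.4 kcal/mol reaction energy in electronic energy between the separate, relaxed molecules of the two sides at ωB97X-D/def2-SVP//B3LYP-D3(BJ)/def2-SVP in the gas phase. This column closes with a -12.3 kcal/mol reaction energy in electronic energy between the separate, relaxed molecules of the two sides at ωB97X-D/def2-TZVP//B3LYP-D3(BJ)/def2-SVP in the gas phase.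

Now we return to the barriers and take the shifts one at a time, in the sequence we have used so far. Starting from the top, in electronic energy in the gas phase, the change from B3LYP-D3(BJ)/def2-SVP to B3LYP-D3(BJ)/6-31G(d)//B3LYP-D3(BJ)/def2-SVP lowers the barrier, counted from the separated molecules, by 1.6 kcal/mol. Next, in electronic energy in the gas phase, the change from B3LYP-D3(BJ)/def2-SVP to PBE0-D3(BJ)/def2-TZVP//B3LYP-D3(BJ)/def2-SVP moves the barrier, counted from the separated molecules, by 0.1 kcal/mol: the two values count as about the same. For the single point after that, in electronic energy in the gas phase, the change from B3LYP-D3(BJ)/def2-SVP to ωB97M-V/def2-TZVP//B3LYP-D3(BJ)/def2-SVP raises the barrier, counted from the separated molecules, by 3.8 kcal/mol. Moving down the board, in electronic energy in the gas phase, the change from B3LYP-D3(BJ)/def2-SVP to ωB97X-D/def2-SVP//B3LYP-D3(BJ)/def2-SVP raises the barrier, counted from the separated molecules, by 2.7 kcal/mol. And for the final entry, in electronic energy in the gas phase, the change from B3LYP-D3(BJ)/def2-SVP to ωB97X-D/def2-TZVP//B3LYP-D3(BJ)/def2-SVP raises the barrier, counted from the separated molecules, by 5.6 kcal/mol.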